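`COC(=O)[C:1]1=[CH:9][CH:3]=[CH:8]C1.C1COC([CH:5]=[O:7])O1`

Six reacting atoms make up the ring at the saddle point of this step, namely C1, C9, C3, C8, C5 and O7, and the step as drawn is `COC(=O)[C:1]1=[CH:9][CH:3]=[CH:8]C1.C1COC([CH:5]=[O:7])O1>>COC(=O)[C@:1]12C[C@H:8]([CH:3]=[CH:9]1)[C@H:5](C1OCCO1)[O:7]2`.

As drawn, from left to right, this step is a hetero-Diels-Alder reaction of a diene with a heterodienophile.

The five-membered carbon ring of the diene carries the ester group on C1, and its methylene carbon links C1 to C8. The aldehyde carbon C5 carries O7 and the ring with two oxygens. Going across the arrow, two bonds form, C8-C5 and C1-O7. C5-O7 drops to a single bond, C9-C1 and C8-C3 each drop to a single bond, and C3-C9 rises to a double bond.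

The saddle point is endo, with the ester carbonyl s-trans to the reacting C9-C1 double bond, and its geometry, with the minima on both sides, was optimised at B3LYP-D3(BJ)/def2-SVP. Every other level here is a single point on those structures. A synthetic chemist quoting a barrier wants to know what stands behind the figure. What does each of the other levels do to the barrier? What figure does each one give for it, and what for the energy of the whole step?

Energies are given in electronic energy at B3LYP-D3(BJ)/def2-SVP in the gas phase and a barrier is counted from the separated molecules, unless something else is named.

Start with the single point that changes both the functional and the basis set. In electronic energy in the gas phase, the change from B3LYP-D3(BJ)/def2-SVP to M06-2X/6-31G(d)//B3LYP-D3(BJ)/def2-SVP raises the barrier, counted from the separated molecules, by 1.9 kcal/mol.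

Three further single points share one functional and differ in basis set. With the first of these, in electronic energy in the gas phase, the change from B3LYP-D3(BJ)/def2-SVP to ωB97X-D/def2-SVP//B3LYP-D3(BJ)/def2-SVP raises the barrier, counted from the separated molecules, by 2.5 kcal/mol. With the second, in electronic energy in the gas phase, the change from B3LYP-D3(BJ)/def2-SVP to ωB97X-D/6-311+G(d,p)//B3LYP-D3(BJ)/def2-SVP raises the barrier, counted from the separated molecules, by 5.5 kcal/mol. With the third, in electronic energy in the gas phase, the change from B3LYP-D3(BJ)/def2-SVP to ωB97X-D/def2-TZVP//B3LYP-D3(BJ)/def2-SVP raises the barrier, counted from the separated molecules, by 7.5 kcal/mol.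

Now the barriers themselves, in the same order. The optimisation starts us off with a barrier of 11.4 kcal/mol above the separated molecules, in electronic energy at B3LYP-D3(BJ)/def2-SVP in the gas phase. The first single point brings a barrier of 13.3 kcal/mol above the separated molecules, in electronic energy at M06-2X/6-31G(d)//B3LYP-D3(BJ)/def2-SVP in the gas phase. Next comes a barrier of 13.9 kcal/mol above the separated molecules, in electronic energy at ωB97X-D/def2-SVP//B3LYP-D3(BJ)/def2-SVP in the gas phase. After that stands a barrier of 16.9 kcal/mol above the separated molecules, in electronic energy at ωB97X-D/6-311+G(d,p)//B3LYP-D3(BJ)/def2-SVP in the gas phase. The last single point brings a barrier of 18.9 kcal/mol above the separated molecules, in electronic energy at ωB97X-D/def2-TZVP//B3LYP-D3(BJ)/def2-SVP in the gas phase.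

What about the two ends of the step? The optimisation level has a reaction energy that comes to -8.5 kcal/mol between the separate, relaxed molecules of the two sides, in electronic energy at B3LYP-D3(BJ)/def2-SVP in the gas phase. The first single point brings a reaction energy that comes to -15.3 kcal/mol between the separate, relaxed molecules of the two sides, in electronic energy at M06-2X/6-31G(d)//B3LYP-D3(BJ)/def2-SVP in the gas phase. Next comes a reaction energy that comes to -14.0 kcal/mol between the separate, relaxed molecules of the two sides, in electronic energy at ωB97X-D/def2-SVP//B3LYP-D3(BJ)/def2-SVP in the gas phase. After that stands a reaction energy that comes to -8.6 kcal/mol between the separate, relaxed molecules of the two sides, in electronic energy at ωB97X-D/6-311+G(d,p)//B3LYP-D3(BJ)/def2-SVP in the gas phase. The last single point brings a reaction energy that comes to -7.0 kcal/mol between the separate, relaxed molecules of the two sides, in electronic energy at ωB97X-D/def2-TZVP//B3LYP-D3(BJ)/def2-SVP in the gas phase.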